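Two three-membered rings, each holding one oxygen, are joined by a single carbon-carbon bond, and each of the two junction carbons carries a hydroxyl group. With labels, the reaction is drawn as `O[C:4]1([C:2]2(O)O[CH2:6]2)C[O:5]1>>O[C:4]1=[C:2](O)O[CH2:6][O:5]C1`. C4 holds one hydroxyl group, O5 and a methylene carbon of its ring; C2 holds the other hydroxyl group, a ring oxygen and C6, the methylene carbon of the second ring. The product as drawn has a single ring of six atoms, two of them oxygens, with a double bond between the carbons that carry the hydroxyl groups. Setting the two drawings side by side, C2-C6 breaks, C4-O5 breaks, C6-O5 forms, and C2-C4 rises to a double bond. O5 keeps its bond to the methylene carbon of its old ring, and that carbon stays on C4. C6 keeps its bond to the ring oxygen, and that oxygen stays on C2. The hydroxyl groups stay where they are.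

Two things stay open from the drawings alone: where the transition state lies on the way, and whether the bonds change together or one after the other. Two conventions come in here: barriers are counted from the minimum at the reactant end of the path; unless something else is named they are given in electronic energy, in the gas phase, at B3LYP-D3(BJ)/def2-SVP; by bond order is meant the Wiberg bond order in the IAO basis, by charge the IAO charge.

The atoms to watch are C6 and O5: at 1% of the stretch of the path in which the bonds change the electronic energy at B3LYP-D3(BJ)/def2-SVP in the gas phase is 9.7 kcal/mol above the minimum at the reactant end of the path, with C6-O5 at 2.73 Å (bond order 0.02), C2-C6 at 1.46 Å (0.96), C4-O5 at 1.62 Å (0.76). Where does the transition state lie? The transition state lies at 51% of the stretch of the path in which the bonds change. How high is the barrier? The calculation finds a barrier in electronic energy above the minimum at the reactant end of the path at B3LYP-D3(BJ)/def2-SVP in the gas phase that comes to 66.2 kcal/mol. Beside it stands a barrier in electronic energy above the minimum at the reactant end of the path at ωB97M-V/def2-TZVP//B3LYP-D3(BJ)/def2-SVP in the gas phase that comes to 73.7 kcal/mol. In the calculation the reacting atoms form a ring of four atoms at the transition state. How far have the bond changes come there? Judged by how far the bond changes have come at the transition state, 51% on average (under 40% early, over 60% late), the transition state is central; the per cent of the stretch says where it lies on the way, which is another measure.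

Do the bonds change together or one after the other? Along the path C6-O5 lags behind C4-O5. Bond by bond, C4-O5 is half changed at 33% of the stretch of the path in which the bonds change, C2-C6 is half changed at 51% of that stretch and C6-O5 is half changed at 62% of that stretch. The path has a single stage.

Now look again at C6 and O5: at 75% of the stretch of the path in which the bonds change the electronic energy at B3LYP-D3(BJ)/def2-SVP in the gas phase is 37.2 kcal/mol above the minimum at the reactant end of the path, with C6-O5 at 2.13 Å (bond order 0.66), C2-C6 at 2.12 Å (0.04), C4-O5 at 2.27 Å (0.06). At 75% of that stretch the path is not yet at its end: the energy there lies 67.5 kcal/mol above the minimum at the product end of the path. For the whole step there is a -30.3 kcal/mol reaction energy in electronic energy between the minima at the two ends of the path at B3LYP-D3(BJ)/def2-SVP in the gas phase.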